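`NC(=O)[CH2:1]/[CH:8]=[CH:3]\[CH:10]=[CH:2]/[CH:5]=[CH2:11]>>NC(=O)/[CH:1]=[CH:8]/[CH:3]=[CH:10]\[CH:2]=[CH:5]/[CH3:11]`

`c1coc([CH2:1]/[CH:8]=[CH:3]\[CH:10]=[CH:2]/[CH:5]=[CH2:11])c1>>c1coc(/[CH:1]=[CH:8]/[CH:3]=[CH:10]\[CH:2]=[CH:5]/[CH3:11])c1`

Read from left to right, both reactions drawn here are of one class: each is a [1,7]-sigmatropic hydrogen shift.

The single change between the two structures is the group on C1: a carbamoyl group in the carbamoyl member, a 2-furyl group in the 2-furyl member. The carbamoyl group is joined to C1 through its carbonyl carbon, which also carries an amino group. The 2-furyl group is a five-membered furan ring, joined to C1 through the ring carbon next to the ring oxygen. The rest of each molecule is the same open chain of seven carbons, in the sequence C1, C8, C3, C10, C2, C5, C11, with C1 a saturated carbon bearing H1 and C11 a terminal methylene carbon. In both members H1-C1 breaks and H1-C11 forms. Along the chain, C8-C3, C10-C2 and C5-C11 drop to single bonds, while C1-C8, C3-C10 and C2-C5 rise to double bonds. Each group is thus bonded directly to a reacting atom, and none of its own bonds is drawn as changing. Each product is an open-chain triene with a methyl carbon, C11, at one end and the carbamoyl or 2-furyl group on C1 at the other.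

The zero of both barriers is the reactant at its lowest located minimum; the geometries come from the gas phase for both media; which barrier is the lower is said only for gaps over 1.0 kcal/mol; the numbers compared are electronic energies at B3LYP-D3(BJ)/def2-SVP.

The barriers in the gas phase are 18.9 kcal/mol for the carbamoyl member and 17.7 kcal/mol for the 2-furyl member: the two lie 1.2 kcal/mol apart, and the 2-furyl member has the lower barrier.

The carbamoyl member comes to a barrier of 18.7 kcal/mol in a conductor-like polarizable continuum model of acetonitrile, the 2-furyl member to one of 18.4 kcal/mol, a gap of 0.3 kcal/mol: too close to call.

Set against the gas phase, the conductor-like model of acetonitrile moves the carbamoyl member's barrier by -0.2 kcal/mol and the 2-furyl member's by +0.7 kcal/mol; the gap between the two, counted as the 2-furyl member's barrier less the carbamoyl member's, changes from -1.2 kcal/mol to -0.3 kcal/mol, by 0.9 kcal/mol.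

Taking the counted pairs of the class together, 164 pairs of 66 reactions, a barrier's move has a median size of 0.5 kcal/mol, a gap's move one of 0.1 kcal/mol, and eight of ten gaps move by no more than 0.5 kcal/mol; 102 of the pairs have a gap that is called in the gas phase: in the conductor-like model of acetonitrile the order is kept in 95 of these, turned round in none and too close to call in 7; the count takes in this pair too.

As for a further pair of this class, carry the gap over from the gas phase to the conductor-like model of acetonitrile unchanged and allow 0.5 kcal/mol, which covers eight cases of ten; a barrier by itself moves by 0.5 kcal/mol in the median, at least twice as far as a gap (0.1 kcal/mol); these numbers leave aside how near the continuum model comes to the truth.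

This pair's gap moves by 0.9 kcal/mol, beyond the allowance of 0.5 kcal/mol; the order of the two is called in the gas phase and too close to call in the conductor-like model of acetonitrile.

How often such an estimate holds was counted on some computed cases of the class; for further cases it may hold less often.

For steps of this kind the more reliable ωB97M-V/def2-TZVP puts the gas-phase barrier about 6 kcal/mol higher than B3LYP-D3(BJ)/def2-SVP does.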